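In `C[C:7]1=[C:8](F)[N:2](C)[C:3](=[O:1])[C:6]1=O>>C[C:7](/[C:8](F)=[N:2]/C)=[C:6]=O.[C-:3]#[O+:1]` the bonds that have to break are N2-C3 and C3-C6, and no link between two previously unbonded atoms has to be made. The step drawn here, read from left to right, is a loss of carbon monoxide from a pyrrole-2,3-dione to an imidoylketene.

The reactant, `C[C:7]1=[C:8](F)[N:2](C)[C:3](=[O:1])[C:6]1=O`, is a five-membered ring of N2, C3, C6, C7 and C8. C3 is a carbonyl carbon, double-bonded to O1, and it stands between N2 and C6. C6 is a second carbonyl carbon, and its oxygen carries no label. The two carbonyl groups are on neighbouring ring atoms. The ring's one carbon-carbon double bond is C7-C8. C7 bears a methyl group and is bonded to C6. C8 bears the fluorine and is bonded to N2, which bears a methyl group of its own.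

Cutting N2-C3 and C3-C6 removes C3 and O1 from the ring as one unit. That unit is `[C-:3]#[O+:1]`, carbon monoxide, in which C3-O1 is drawn as a triple bond, with a formal negative charge on C3 and a formal positive charge on O1. The four ring atoms that remain make up the open chain of `C/[N:2]=[C:8](\F)[C:7](C)=[C:6]=O`. In this chain N2-C8 rises to a double bond, C7-C8 drops to a single bond, and C6-C7 rises to a double bond. C6 now bears two double bonds, one to C7 and one to its oxygen, and this is the ketene unit. C8 now bears the fluorine and the imine bond to N2. Neither product contains a ring.

Barriers from the reactant at its lowest located minimum, in electronic energy, in the gas phase, on geometries optimised at B3LYP-D3(BJ)/def2-SVP. This step's barrier reads 40.6 kcal/mol at B3LYP/def2-SVP and 40.6 kcal/mol at B3LYP-D3(BJ)/def2-SVP, a move by 0.0 kcal/mol. Over 84 steps of the class, computed alike, that change has a median of -0.5 kcal/mol; its middle eight tenths run from -1.0 kcal/mol to -0.1 kcal/mol: this step lies over the upper end of that span. A small median move, -0.5 kcal/mol: on a next step of this class computed alike allow for 0.5 kcal/mol around the barrier at B3LYP/def2-SVP with the median added: so near the sum came to the barrier at B3LYP-D3(BJ)/def2-SVP in eight of ten or more of these steps. On this step itself 40.6 kcal/mol with the median added gives 40.1 kcal/mol, 0.5 kcal/mol from the 40.6 kcal/mol at B3LYP-D3(BJ)/def2-SVP: within that allowance.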